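Notes to self, groups at the reacting atoms, read off `O=C1CC[N+:1](=[CH2:2])[N-:7]1.C[C:3](C1CC1)=[CH2:9]>>C[C@:3]1(C2CC2)[N:7]2C(=O)CC[N:1]2[CH2:2][CH2:9]1`: N7 carries the negative charge and has the ring carbonyl carbon next to it, N1 carries the positive charge and bears the methylene end C2, C3 bears a methyl group and a cyclopropyl group, and C9 is a methylene end.

As drawn, from left to right, this step is a 1,3-dipolar cycloaddition of an azomethine imine to an alkene.

The dipole `[CH2:2]=[N+:1]1CCC(=O)[N-:7]1` is a five-membered ring made of the carbonyl carbon, two methylene carbons, N1 and N7, with N1 and N7 bonded to each other and C2 outside the ring. The alkene `[CH2:9]=[C:3](C)C1CC1` has its double bond between C3 and C9. The product `C[C@@:3]1(C2CC2)[CH2:9][CH2:2][N:1]2CCC(=O)[N:7]21` has no formal charges and consists of two five-membered rings sharing N1 and N7. New on the product side are C2-C9 and N7-C3, so two bonds form. C2-N1 drops to a single bond, and C9-C3 drops to a single bond. The new ring runs N1, C2, C9, C3, N7. C3 now carries the methyl group, the cyclopropyl group, N7 and C9, and it is drawn as a stereocentre.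

Electronic energies in the gas phase are used throughout; both levels are run on one set of geometries, from B3LYP-D3(BJ)/def2-SVP; by reaction energy is meant the difference between the separate, relaxed molecules of the two sides. This step's reaction energy reads -34.3 kcal/mol at B3LYP/def2-SVP and -43.9 kcal/mol at B3LYP-D3(BJ)/def2-SVP: a shift of -9.6 kcal/mol. In this class, with 494 steps counted, the shift has a median of -8.6 kcal/mol, eight of ten from -10.2 kcal/mol to -7.3 kcal/mol; this step is among those counted and lies inside that span. On a further step of the class, the estimate of the reaction energy at B3LYP-D3(BJ)/def2-SVP is the value at B3LYP/def2-SVP less 8.6 kcal/mol, allowing 1.6 kcal/mol (how far that span reaches from its median); what the margin covers is the shift's spread among the counted steps, not the error of either level. This step by the rule: -34.3 kcal/mol less 8.6 kcal/mol comes to -42.9 kcal/mol; the calculation at B3LYP-D3(BJ)/def2-SVP has -43.9 kcal/mol, 1.0 kcal/mol away, inside the margin; taken over unchanged, the value at B3LYP/def2-SVP would lie 9.6 kcal/mol from the one at B3LYP-D3(BJ)/def2-SVP.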